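Bonds to make and break in `Cl/[C:8](=[CH:4]/[CH:7]=[CH:9]\[CH:10]=[CH2:2])[CH2:6]c1ccccc1>>Cl[C:8](/[CH:4]=[CH:7]\[CH:9]=[CH:10]/[CH3:2])=[CH:6]\c1ccccc1`: the new bond is H6-C2, and H6-C6 is lost. The step drawn here, read from left to right, is a [1,7]-sigmatropic hydrogen shift.

The reactant is an open chain with the phenyl group as its one ring. Its backbone runs C6, C8, C4, C7, C9, C10, C2, seven carbons in a row. Three double bonds alternate with single bonds along the stretch from C8 to C2: C8-C4, C7-C9 and C10-C2 are drawn double, C4-C7 and C9-C10 single. C6 stands outside that stretch. It is a saturated carbon joined to C8 by a single bond, and it bears H6, a second hydrogen and the phenyl group. C8 bears the chlorine atom and no hydrogen. C4, C7, C9 and C10 bear one hydrogen each. C2 is the methylene end of the chain, with two hydrogens.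

H6 starts on C6 at one end of the backbone and ends on C2 at the other. All six carbon-carbon bonds between those two atoms change. C6-C8 rises to a double bond. C8-C4 drops to a single bond. C4-C7 rises to a double bond. C7-C9 drops to a single bond. C9-C10 rises to a double bond. C10-C2 drops to a single bond. No carbon-carbon bond forms or breaks, and the phenyl group and the chlorine atom stay on their carbons.

In the product C2 is a methyl carbon holding the former H6, and C6, now double-bonded to C8, bears one hydrogen and the phenyl group.

Electronic energies in the gas phase, barriers from the reactant at its lowest located minimum; both levels on geometries from B3LYP-D3(BJ)/def2-SVP. Between B3LYP/def2-SVP and B3LYP-D3(BJ)/def2-SVP this step's barrier moves by -2.9 kcal/mol: from 24.3 kcal/mol to 21.4 kcal/mol. Of its class 151 steps are computed alike: for them that move has a median of -2.3 kcal/mol, and eight of ten lie between -5.0 kcal/mol and -0.9 kcal/mol: this step lies inside that span. Add the class's median to a barrier at B3LYP/def2-SVP: in eight of ten or more of these steps the sum lay within 2.7 kcal/mol of the barrier at B3LYP-D3(BJ)/def2-SVP; on a next step of the class allow for as much. Held against this step: the sum, 22.0 kcal/mol, lies 0.6 kcal/mol from the barrier at B3LYP-D3(BJ)/def2-SVP, 21.4 kcal/mol: inside the allowance.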